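`C[C:8](=[CH2:1])[N-:6][N+:2]#[C:7]c1ccc(Br)cc1`

Which bonds have to be made and broken, C7-C1 among them, in this step: `C[C:8](=[CH2:1])[N-:6][N+:2]#[C:7]c1ccc(Br)cc1>>C[C:8]1=[N:6][N:2]=[C:7](c2ccc(Br)cc2)[CH2:1]1`?

The step drawn here, read from left to right, is a 1,5-electrocyclisation of an N-vinyl nitrile imine.

One new bond stands on the product side, C7-C1, and no connection between labelled atoms is gone. The remaining drawn changes are changes of bond multiplicity. C8-C1 drops to a single bond. N6-C8 rises to a double bond. C7-N2 is a triple bond on the left and a double bond on the right.

The reactant is an open chain. Its methylene end, C1, is double-bonded to C8, and C8 is singly bonded to N6. N6 bears a negative formal charge and is bonded to N2, which bears a positive formal charge. N2 is triple-bonded to C7, the carbon at the far end of the chain.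

The product is a neutral five-membered ring with two adjacent nitrogen atoms and two carbon-nitrogen double bonds. In this ring, C1 is a methylene group joined to both C7 and C8.

A methyl group sits on C8, a para-bromophenyl group sits on C7, and two hydrogens sit on C1. N6 and N2 carry no substituent.

Electronic energies in the gas phase are used throughout; only the level of the energy changes: the geometries are those of B3LYP-D3(BJ)/def2-SVP; a reaction energy is the difference between the reactant and the product, each at its lowest located minimum. At M06-2X/def2-TZVP this step's reaction energy is -45.9 kcal/mol; at ωB97M-V/def2-TZVP it is -52.2 kcal/mol, a shift of -6.3 kcal/mol. Within the class, over 133 counted steps, the median shift is -5.8 kcal/mol and eight of ten fall between -6.5 kcal/mol and -5.1 kcal/mol; among those counted, this step lies inside that span. For a further step of this class, the estimate of the reaction energy at ωB97M-V/def2-TZVP is the value at M06-2X/def2-TZVP less 5.8 kcal/mol, allowing 0.7 kcal/mol (how far the span above reaches from its median); what the margin covers is the shift's spread among the counted steps, not the error of either level. Applied to this step, the rule turns -45.9 kcal/mol into -51.7 kcal/mol (less 5.8 kcal/mol); the calculation at ωB97M-V/def2-TZVP has -52.2 kcal/mol; the difference, 0.5 kcal/mol, is inside the margin.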